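I start from the drawing: `C=C[C:3](C(=O)OC)=[N+:6]=[N-:1].C[C:4]#[C:7]CO>>C=C[C@@:3]1(C(=O)OC)[N:6]=[N:1][C:7](CO)=[C:4]1C`. I read the groups first. C3 carries a vinyl group and an ester group, and it is bonded to N6. N6 is bonded to the end nitrogen, N1. On the other molecule, C4 carries a methyl group. C7 carries a hydroxymethyl group. C4 and C7 share the triple bond.

The step drawn here, read from left to right, is a 1,3-dipolar cycloaddition of a diazo compound to an alkyne.

Now I mark the changes. C3-C4 forms. N1-C7 forms. Those two new bonds close a ring of five atoms: C3, N6, N1, C7 and C4. C3-N6 drops to a single bond. C4-C7 is drawn triple on the left and double on the right. C3 ends up as a ring carbon with the vinyl and ester groups still on it.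

What should this cost? The forecaster reasoned that an unactivated internal alkyne would have to bend. It reasoned that the diazo compound would lose some of its conjugation. And what should it release? The forecaster expected the new sigma bonds to give a strong gain. It expected the quaternary carbon of the product ring to temper that gain.

I need a convention before any number: unless the sentence names something else, read every energy as electronic energy at ωB97M-V/def2-TZVP on geometries from B3LYP-D3(BJ)/def2-SVP in the gas phase and every barrier as measured from the separated molecules. I take the saddle point in which the ester carbonyl group is s-trans to the reacting C3-N6 double bond. The calculation gives a barrier that comes to 20.3 kcal/mol above the separated molecules, in electronic energy at ωB97M-V/def2-TZVP//B3LYP-D3(BJ)/def2-SVP in the gas phase. The blind forecast of 18.0 kcal/mol for the barrier in electronic energy above the separated molecules at ωB97M-V/def2-TZVP//B3LYP-D3(BJ)/def2-SVP in the gas phase was 2.3 kcal/mol too low.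

Now I change the kind of energy, one term at a time. Zero-point energy is the vibrational energy a molecule keeps even in its lowest state. With that term in place, I reach a barrier that comes to 21.4 kcal/mol above the separated molecules, in electronic energy with zero-point energy at ωB97M-V/def2-TZVP//B3LYP-D3(BJ)/def2-SVP in the gas phase. Enthalpy is next, and I write down a barrier that comes to 20.7 kcal/mol above the separated molecules, in enthalpy at ωB97M-V/def2-TZVP//B3LYP-D3(BJ)/def2-SVP in the gas phase. Harmonic free energy then brings a barrier that comes to 35.3 kcal/mol above the separated molecules, in free energy (harmonic, 1 atm) at ωB97M-V/def2-TZVP//B3LYP-D3(BJ)/def2-SVP in the gas phase. For the low modes, I note a barrier that comes to 35.6 kcal/mol above the separated molecules, in free energy (low modes after Grimme, 1 atm) at ωB97M-V/def2-TZVP//B3LYP-D3(BJ)/def2-SVP in the gas phase. Now the standard state. The harmonic treatment gives a barrier that comes to 33.4 kcal/mol above the separated molecules, in free energy (harmonic, 1 M) at ωB97M-V/def2-TZVP//B3LYP-D3(BJ)/def2-SVP in the gas phase. The low-mode treatment gives a barrier that comes to 33.7 kcal/mol above the separated molecules, in free energy (low modes after Grimme, 1 M) at ωB97M-V/def2-TZVP//B3LYP-D3(BJ)/def2-SVP in the gas phase.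

Where does the step lead? The path shows a reaction energy of -28.3 kcal/mol between the minima at the two ends of the path, in electronic energy at B3LYP-D3(BJ)/def2-SVP in the gas phase. Its ends also show a reaction energy of -36.1 kcal/mol between the minima at the two ends of the path, in electronic energy at ωB97M-V/def2-TZVP//B3LYP-D3(BJ)/def2-SVP in the gas phase. The separate molecules show a reaction energy of -44.2 kcal/mol between the separate, relaxed molecules of the two sides, in electronic energy at ωB97M-V/def2-TZVP//B3LYP-D3(BJ)/def2-SVP in the gas phase. The blind forecast of -35.0 kcal/mol for the reaction energy in electronic energy between the separate, relaxed molecules of the two sides at ωB97M-V/def2-TZVP//B3LYP-D3(BJ)/def2-SVP in the gas phase was 9.2 kcal/mol too high.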